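`CC(C)(C)/[CH:8]=[CH:9]/[CH2:7][N:5]=[N+:1]=[N-:3]>>CC(C)(C)[C@@H:8]([CH:9]=[CH2:7])[N:3]=[N+:1]=[N-:5]`

`Clc1ccc(/[CH:8]=[CH:9]/[CH2:7][N:5]=[N+:1]=[N-:3])cc1>>Clc1ccc([C@@H:8]([N:3]=[N+:1]=[N-:5])[CH:9]=[CH2:7])cc1`

The two reactions drawn here belong to one class: read from left to right, each is a [3,3]-sigmatropic shift of an allylic azide (Winstein rearrangement).

The single change between the two structures is the group on C8: a tert-butyl group in the tert-butyl member, a 4-chlorophenyl group in the 4-chlorophenyl member. Each reactant is an open-chain allylic azide. C8 is double-bonded to C9, C9 is bonded to the methylene carbon C7, and C7 carries the azide through N5, with N1 as the middle atom of the azide and N3 as its terminal atom. In the tert-butyl member the quaternary carbon of the group is attached directly to C8; in the 4-chlorophenyl member a ring carbon is attached directly to C8, and the chlorine stands on the ring position opposite that carbon. In both reactions N3-C8 forms and N5-C7 breaks, while C9-C8 drops to a single bond and C7-C9 rises to a double bond. The varied group therefore stands directly on C8, an atom that gains a bond. Each product is again an allylic azide, now branched: C8 bears the azide through N3, the varied group and one hydrogen, and C9 and C7 form a terminal vinyl group on C8. C8 is drawn as a stereocentre in each product.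

Every barrier below is an electronic energy in the gas phase; each structure is the one optimised at B3LYP-D3(BJ)/def2-SVP, whatever the level of its energy; gaps of 1.0 kcal/mol or less are left uncalled; both members' barriers are counted from the reactant at its lowest located minimum.

At M06-2X/def2-TZVP the calculation gives 26.9 kcal/mol for the tert-butyl member and 29.1 kcal/mol for the 4-chlorophenyl member: the two lie 2.2 kcal/mol apart, and the tert-butyl member has the lower barrier.

At ωB97M-V/def2-TZVP, the tert-butyl member has a barrier of 26.3 kcal/mol and the 4-chlorophenyl member one of 28.1 kcal/mol: the tert-butyl member has the lower barrier, by 1.8 kcal/mol.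

Set against M06-2X/def2-TZVP, ωB97M-V/def2-TZVP moves the tert-butyl member's barrier by -0.6 kcal/mol and the 4-chlorophenyl member's by -1.0 kcal/mol; the gap between the two, counted as the 4-chlorophenyl member's barrier less the tert-butyl member's, changes from +2.2 kcal/mol to +1.8 kcal/mol, by 0.4 kcal/mol.

Over 106 counted pairs, made of 82 reactions of this class, the median size of a barrier's move is 0.9 kcal/mol, that of a gap's move 0.3 kcal/mol; 0.4 kcal/mol or less is the move of eight gaps in ten; the order that is called at M06-2X/def2-TZVP, in 88 pairs, stands at ωB97M-V/def2-TZVP in 88, is turned round in none and is too close to call in none; the count takes in this pair too.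

If a further pair of this class is in question, take the gap at M06-2X/def2-TZVP as the estimate of the gap at ωB97M-V/def2-TZVP, usually to within 0.4 kcal/mol; a barrier by itself moves by 0.9 kcal/mol in the median, at least twice as far as a gap (0.3 kcal/mol); the 0.4 kcal/mol comes from the spread of the gaps' moves and says nothing of the error of either level.

The gap of this pair moves by 0.4 kcal/mol, which lies within the 0.4 kcal/mol that covers eight cases of ten; the pair's order holds: the tert-butyl member has the lower barrier at M06-2X/def2-TZVP and at ωB97M-V/def2-TZVP.

How often such an estimate holds was counted on some computed cases of the class; for further cases it may hold less often.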